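`[CH:2]#[N+:6][CH2-:1].C[N:3]=[CH2:9]`

Same in both reactions: the imine `[CH2:9]=[N:3]C`, the nitrile ylide skeleton, and the bonds that have to change. On the ylide, C2 is triple-bonded to N6, and N6 is bonded to the methylene end C1. The imine brings C9, double-bonded to N3, and N3 carries the methyl group. The labelled step for the hydrogen member is `[CH:2]#[N+:6][CH2-:1].C[N:3]=[CH2:9]>>C[N:3]1[CH2:1][N:6]=[CH:2][CH2:9]1`. C2-C9 forms, C1-N3 forms, C2-N6 drops to a double bond, and C9-N3 drops to a single bond. Reading round the new ring gives N3, C1, N6, C2, C9 and back to N3. The product ring has five atoms: `CN1CC=NC1` for the hydrogen member, `CN1CN=C(c2ccccc2)C1` for the phenyl member.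

One thing differs: the group on C2. It is a hydrogen in `[CH:2]#[N+:6][CH2-:1]` and a phenyl group in `[CH2-:1][N+:6]#[C:2]c1ccccc1`. C2 gains a bond in this step, and the group sits directly on that reacting atom. C1, the other ylide carbon that gains a bond, is two bonds away through N6.

Open questions for these notes. What does phenyl in that position do to the barrier? What happens at C2-C9, the bond at the substituted carbon, and at C1-N3 at the other end of the ylide? What happens on C2 itself? And where does the step end?

Energies come in here. Barriers are counted from the separated molecules; unless something else is named they are given in electronic energy, in the gas phase, at ωB97M-V/def2-TZVP//B3LYP-D3(BJ)/def2-SVP. On the barrier itself, from the hydrogen member to the phenyl member the barrier in electronic energy above the separated molecules at ωB97M-V/def2-TZVP//B3LYP-D3(BJ)/def2-SVP in the gas phase goes down by 1.1 kcal/mol, from 6.1 kcal/mol to 5.0 kcal/mol.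

Now the two transition states, with the bonds in the order the group points to: C2-C9 at the carbon that carries it, then C1-N3. Bond orders are Wiberg bond orders in the IAO basis and charges are IAO charges, at B3LYP-D3(BJ)/def2-SVP. Bond by bond, at the transition state of the hydrogen member, C2-C9 and C1-N3 are about equally far along. Setting the two members side by side, the two members are about the same in the share of its change in bond order that C2-C9 has made, the share of its change in bond order that C1-N3 has made, the charge on C1, the charge on C9 and the charge on N3, all at the transition state. Along the path, the transition state is early in both members.

The atom that carries the group comes next. On C2 itself, the charge on C2 at the transition state of the hydrogen member, -0.14 e, is more negative than that at the transition state of the phenyl member, 0.00 e.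

Where does the step end? The reaction energy in electronic energy between the separate, relaxed molecules of the two sides at ωB97M-V/def2-TZVP//B3LYP-D3(BJ)/def2-SVP in the gas phase for the phenyl member, -69.7 kcal/mol, is lower than that for the hydrogen member, -67.6 kcal/mol.

A last look at the barrier pair: the barrier in electronic energy above the separated molecules at B3LYP-D3(BJ)/def2-SVP in the gas phase for the phenyl member, 2.4 kcal/mol, is lower than that for the hydrogen member, 4.0 kcal/mol.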